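`c1(S(C)(=O)=O)cc[c:6](cc1Cl)[C@H:1](CC1CCCC1)[C:7](=[O:4])[NH:2][c:5]1ncccn1`

A benzene ring, a pyrimidine ring and a cyclopentane ring are joined here through a short chain. The benzene ring carries a methylsulfonyl group and, on the neighbouring carbon, a chlorine atom, and through C6 it is bonded to the tertiary carbon C1. From C1 a methylene group leads to the cyclopentane ring, while the carbonyl carbon C7 leads to the amide nitrogen N2, which holds H2 and is bonded to C5, the pyrimidine carbon between both ring nitrogens. The structure is this: `c1(S(C)(=O)=O)cc[c:6](cc1Cl)[C@H:1](CC1CCCC1)[C:7](=[O:4])[NH:2][c:5]1ncccn1` The moving part is the bond C7-N2, which links the carbonyl group to that nitrogen. What happens here is a turn about the bond from carbon to nitrogen in an N-aryl amide. The bonded atoms stay bonded throughout. The energies and structures rest on OrbMol v2 (a neural network potential). C5 and H2 trade places: C5 is on the side of O4 at the start, H2 at the end.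

The forecaster worked blind, with the drawing, the kind of step and a note on the starting form, and no number. It reasoned that N2 also fed its lone pair into the electron-poor pyrimidine ring, which competed with the carbonyl and weakened the partial double bond relative to an ordinary secondary amide. It held that the saddle point was helped as well, as the lone pair, once out of the carbonyl pi system, could still spread into the ring, and it looked for a barrier clearly below that of simple amides. For the starting form it noted that ring nitrogens flanked C5 on both sides, that a ring nitrogen lone pair had to face O4, and that the usual preference for this geometry was much reduced by that repulsion and by the loss of the ring hydrogen contact a phenyl ring offered. For the end form it placed H2 beside O4 and the ring against crowded C1, where a ring nitrogen could accept a weak contact from the hydrogen on C1 while strain remained and the ring might twist. In its view these effects nearly cancelled, leaving the end form slightly higher than the start. At the saddle point it had C7-N2 losing its amide pi character and lengthening.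

OrbMol v2 imitates ωB97M-V in def2-TZVPD. The figures below trace the path from the start across the saddle point to the end. The measure is gas-phase electronic energy, from the first minimum, except where stated. The turn about C7-N2 requires a climb of 8.0 kcal/mol in electronic energy to the saddle point, and the same passage carries a barrier of 8.3 kcal/mol in free energy (298 K, one atmosphere, Grimme's treatment of low modes). The path was followed from a single starting conformer. For the barrier in electronic energy the forecast came to 12.5 kcal/mol, 4.5 kcal/mol too high. The second minimum sits 5.8 kcal/mol above the first in electronic energy; in free energy at 298 K the end lies at 6.1 kcal/mol against the start. On the end minus the start in electronic energy the forecaster gave 1.5 kcal/mol, which is 4.3 kcal/mol too low. The end minimum has a barrier of 2.2 kcal/mol in electronic energy for the way back.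

The geometry can be read at the same points. At the saddle point C7-N2 comes to 1.45 Å; it is 1.38 Å at the start and 1.41 Å at the end. The forecast of 1.43 Å for the axis at the saddle point ended up 0.02 Å too short. Attention then turns to the atoms around N2. At the saddle point the angle sum at N2 comes to about 345°; it is 360° at the start and 352° at the end. At the saddle point C5 and H2 straddle the carbonyl plane and lean toward O4. The dihedral angle O4-C7-N2-H2 reads 73° at the saddle point, against about 175° at the start and about 20° at the end; the torsion O4-C7-N2-C5 passes from about 0° at the start to -66° at the transition state and to about -125° at the end. The carbonyl group and the bond to C1 complete the picture. C7-O4 reads 1.20 Å at the saddle point, against 1.21 Å at the start and 1.21 Å at the end. At the saddle point C7-C1 is 1.52 Å; it is 1.54 Å at the start and 1.53 Å at the end. The group joined through C1-C7 turns as well: the dihedral angle C6-C1-C7-O4 passes from about -155° at the start to -116° in the transition structure and to about -75° at the end. Only one of the two paths over the top was computed.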